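`CO[c:3]1[cH:8][cH:5]c(=O)o[cH:1]1.c1csc([C:9]#[CH:4])c1>>CO[C:3]1=[CH:8][C@H:5]2C(=O)O[C@@H:1]1[C:9](c1cccs1)=[CH:4]2`

`O=c1o[cH:1][c:3](C(F)(F)F)[cH:8][cH:5]1.c1csc([C:9]#[CH:4])c1>>O=C1O[C@@H:1]2[C:3](C(F)(F)F)=[CH:8][C@H:5]1[CH:4]=[C:9]2c1cccs1`

Taken from left to right as drawn, each of the two reactions is a Diels-Alder reaction of a 2-pyrone with an alkyne.

The methoxy member and the trifluoromethyl member have the same alkyne on the left-hand side, a terminal alkyne bearing a thiophene ring, and each pairs it with a six-membered unsaturated lactone ring. In the alkyne, C9 carries the thiophene ring and C4 carries a hydrogen. In the lactone ring, C5 stands next to the carbonyl carbon and C1 next to the ring oxygen, with C8 and C3 between them. The right-hand side of each reaction is one bridged bicyclic lactone containing a six-membered carbocycle. Two bonds form, C5-C4 and C1-C9, and the drawing shows no bond between two atoms that is lost. C3-C1 drops to a single bond, C5-C8 drops to a single bond, C8-C3 rises to a double bond, and C4-C9 drops to a double bond. The carbonyl carbon and the ring oxygen now span C5 and C1 as a bridge. The one group changed is the substituent on C3: the methoxy member carries a methoxy group there, and the trifluoromethyl member a trifluoromethyl group. On both sides of each reaction the group sits on C3, an atom whose own ring bonds change. C3 is bonded to C1, an end of C1-C9, and C8 stands between C3 and C5, an end of C5-C4.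

Structures are not part of the comparison: reactants and products are those optimised at B3LYP-D3(BJ)/def2-SVP for both levels; lower means more negative or less positive, and a lower member is named only where the two differ by more than 1.0 kcal/mol; what is compared throughout is the electronic reaction energy in the gas phase; both reaction energies are defined alike: the difference between the separate, relaxed molecules of the two sides, with the left-hand side subtracted.

The reaction energies at B3LYP-D3(BJ)/def2-SVP are -43.4 kcal/mol (the methoxy member) and -39.5 kcal/mol (the trifluoromethyl member): the methoxy member is lower in reaction energy by 3.9 kcal/mol.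

For the reaction energy at B3LYP-D3(BJ)/def2-TZVP the calculation returns -36.7 kcal/mol for the methoxy member and -32.8 kcal/mol for the trifluoromethyl member; the two differ by 3.9 kcal/mol, with the methoxy member the lower.

On paper, the trifluoromethyl member's reaction forwards and the methoxy member's backwards add up to an exchange, whose energy is the trifluoromethyl member's reaction energy less the methoxy member's.

The shifts from B3LYP-D3(BJ)/def2-SVP to B3LYP-D3(BJ)/def2-TZVP are +6.7 kcal/mol (the methoxy member) and +6.7 kcal/mol (the trifluoromethyl member): the difference stays at +3.9 kcal/mol, the same to the tenth.

In this class, where 550 pairs of 320 reactions are counted, one reaction energy shifts by 7.0 kcal/mol and a pair's difference by 0.6 kcal/mol (median sizes); in eight pairs out of ten the difference changes by 1.0 kcal/mol at most; a lower member can be named at B3LYP-D3(BJ)/def2-SVP in 430 pairs: at B3LYP-D3(BJ)/def2-TZVP the same member is lower in 391, the other in none, and the call is too close in 39; this pair was itself counted for the class.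

On a further pair from this class, take the difference as it stands at B3LYP-D3(BJ)/def2-SVP and use that value at B3LYP-D3(BJ)/def2-TZVP: eight pairs out of ten stay within 1.0 kcal/mol; the ranking is kept in 391 of 430 ranked pairs; for a single reaction energy the median shift is 7.0 kcal/mol: at least twice a difference's 0.6 kcal/mol; the 1.0 kcal/mol reflects how the differences scatter, not how accurate either level is.

The rule holds exactly here: the difference is the same to the tenth at both settings; and the methoxy member keeps the lower reaction energy from B3LYP-D3(BJ)/def2-SVP to B3LYP-D3(BJ)/def2-TZVP.

How often such an estimate holds was counted on some computed cases of the class; for further cases it may hold less often.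

On the same geometries the more reliable ωB97M-V/def2-TZVP gives reaction energies of -45.7 kcal/mol for the methoxy member and -41.1 kcal/mol for the trifluoromethyl member.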